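`[CH2:4]=[S+:2][O-:1].C/[CH:7]=[CH:9]\c1ccncc1`

C4-C7 and O1-C9 are the new bonds to make in `[CH2:4]=[S+:2][O-:1].C/[CH:7]=[CH:9]\c1ccncc1>>C[C@H:7]1[CH2:4][S:2][O:1][C@H:9]1c1ccncc1`.

The step drawn here, read from left to right, is a 1,3-dipolar cycloaddition of a sulfine (a thiocarbonyl oxide) to an alkene.

What are the two molecules on the left? The sulfine `[CH2:4]=[S+:2][O-:1]` is a chain of three atoms. Its methylene carbon C4 is double-bonded to S2, which carries a formal positive charge, and O1, singly bonded to S2, carries a formal negative charge. The alkene `C/[CH:7]=[CH:9]\c1ccncc1` has its double bond between C7 and C9. C7 bears a methyl group and one hydrogen; C9 bears one hydrogen and a pyridine ring, joined through the ring carbon opposite the nitrogen. The methyl group and the pyridine ring are drawn cis.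

What stands on the right? A single neutral molecule, `C[C@H:7]1[CH2:4][S:2][O:1][C@H:9]1c1ccncc1`, with a five-membered ring that runs from C4 through S2, O1, C9 and C7 back to C4.

How do the bonds change? C4-C7 joins the methylene end of the sulfine to the methyl-bearing alkene carbon, and O1-C9 joins the oxygen to the carbon bearing the pyridine ring. C4-S2 drops to a single bond, and C7-C9 drops to a single bond.

What marks the new ring? C7 and C9 are both drawn as stereocentres, and the formal charges on S2 and O1 are gone.

Each reaction energy is taken between the separate, relaxed molecules of the two sides; one set of geometries, optimised at B3LYP-D3(BJ)/def2-SVP, serves both levels; electronic energies in the gas phase are used throughout.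

For this step the calculation gives a reaction energy of -44.6 kcal/mol at B3LYP-D3(BJ)/def2-SVP and of -36.5 kcal/mol at ωB97M-V/def2-TZVP, a shift of +8.1 kcal/mol.

For this class (512 counted steps), the same change of level shifts the reaction energy by +8.1 kcal/mol in the median, by +6.5 kcal/mol to +9.6 kcal/mol in eight of ten; this step, one of those counted, lies inside that span.

Given a further step of the class, add 8.1 kcal/mol to its reaction energy at B3LYP-D3(BJ)/def2-SVP to estimate the one at ωB97M-V/def2-TZVP, give or take 1.6 kcal/mol, that span's farthest reach from its median; the margin is on the shift between the two levels alone, not on how accurate either level is.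

On this step -44.6 kcal/mol plus 8.1 kcal/mol gives -36.5 kcal/mol, which is the value computed at ωB97M-V/def2-TZVP to the tenth.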